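The forecaster saw the two drawn molecules, the product, the list of bonds that change, and the method and medium; it saw no energy, no distance and no bond order from the calculation. As for the two molecules, partner A is `[CH2:8]=O`, which bears H8 and C8, and partner B is `[H]/[N:7]=[CH:1]\O`, which bears C1 and N7. The product is `O=[CH:8][NH:7][CH2:1]O`. Reading the labelled structures against one another, N7-C8 forms, C1-H8 forms, and C8-H8 breaks. The hydrogen H8 therefore leaves the carbonyl carbon and ends on the carbon that already carries the hydroxyl group, while the nitrogen becomes attached to the carbonyl carbon. The four reacting atoms C1, N7, C8 and H8 close a ring of four atoms at the transition state.

From these structures the forecaster pictured a single motion in which the nitrogen attacks C8 while H8 crosses as a hydride to C1. The forecaster reasoned that a hydride transfer through four centres, coupled to a nucleophilic addition, would be poorly aligned. It thought that the hydrogen should have to depart from the very carbon that the nitrogen lone pair approaches. The forecaster judged the carbonyl partner to be unhindered and strongly electrophilic, which should help the addition. The forecaster argued that the hydroxyl group on C1 would feed electron density into the double bond to nitrogen, and that this should make N7 a reasonable nucleophile and C1 a poorer acceptor of hydride. Since nothing is charged and nothing assists, the forecaster expected the climb to be costly and set its guess for the barrier on that argument.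

On the geometry, the forecaster expected the hydrogen to be caught roughly midway between its two carbons. It thought that the breaking bond to C8 would be stretched, and that the new bond to C1 would still be the longer of the two. The forecaster reasoned that transfer to the hydroxyl-bearing carbon should lag slightly. With making and breaking both expected to stand near the middle of their course, the forecaster concluded that the transition state would be central.

Now the calculation. The saddle point is identified by a single imaginary frequency of 1099i cm-1, and the distances around the ring come out as 1.67 Å for C1-H8 and 1.60 Å for N7-C8 and 1.33 Å for C8-H8 at the transition state. For reference, the calculation gives a C8-H8 distance of 1.12 Å at the reactant end of the path, and for the completed bond to the other carbon it gives a C1-H8 distance of 1.10 Å at the product end of the path. The motion across the saddle point belongs to the hydrogen: C1-H8 makes up 55% of the stretching of the three forming and breaking bonds in the imaginary mode, and C8-H8 makes up 43% of the stretching of the three forming and breaking bonds in the imaginary mode. On terms, by bond order is meant the Wiberg bond order in the IAO basis, by charge the IAO charge, at B3LYP-D3(BJ)/def2-SVP. The calculation finds N7-C8 with a bond order of 0.73 at the transition state and C1-H8 with a bond order of 0.26, beside C8-H8 with a bond order of 0.55. Expressed as progress, on average the three forming and breaking bonds stand at 42% of their change in bond order, and the calculation gives a synchronicity of 0.81 at the transition state. As for the course of the path, along the path the bonds change in one stage. The electron flow between the two molecules can also be read: partner A has taken up 0.18 e of charge at the transition state. On the migrating hydrogen itself the calculation places 0.10 e on H8 at the reactant end of the path and then -0.02 e on H8 at the transition state.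

The question of height remains. On conventions, energies are given in electronic energy at ωB97M-V/def2-TZVP//B3LYP-D3(BJ)/def2-SVP in the gas phase, unless something else is named, and a barrier is counted from the complex of the two partners. The calculation gives a 52.6 kcal/mol barrier in electronic energy above the complex of the two partners at ωB97M-V/def2-TZVP//B3LYP-D3(BJ)/def2-SVP in the gas phase. Across the whole step it gives a reaction energy of -25.7 kcal/mol in electronic energy between the minima at the two ends of the path at ωB97M-V/def2-TZVP//B3LYP-D3(BJ)/def2-SVP in the gas phase.

The guesses can now be taken one at a time. On the height of the climb, the blind forecast of 42.0 kcal/mol for the barrier in electronic energy above the complex of the two partners at ωB97M-V/def2-TZVP//B3LYP-D3(BJ)/def2-SVP in the gas phase came out 10.6 kcal/mol too low. On the bond that the hydrogen leaves, the blind forecast of 1.30 Å for C8-H8 at the transition state came out 0.03 Å too short, which counts as a hit. On the bond that the hydrogen makes, the forecast of 1.45 Å for C1-H8 came out 0.22 Å too short. On the place of the saddle point along the path, the blind forecast that the transition state would be central holds: the transition state is central.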